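What could the forecaster see, and what was hidden from it? It saw the drawn structures, the open chain `CCC(=O)/[CH:8]=[CH:5]/[CH:2]=[CH:4]\[CH:1]=[CH2:9]` and the ring `CCC(=O)[C@@H:8]1[CH2:9][CH:1]=[CH:4][CH:2]=[CH:5]1`, together with the bonds that change, the level and the medium. It saw no energy, no length and no bond order.

The drawings alone say this. C9 is a methylene end, and C8 at the other end of the chain bears the ketone group with its ethyl tail. C9-C8 forms, and with it a six-membered ring closes. C9-C1, C4-C2 and C5-C8 are drawn double in the chain and single in the ring. C1-C4 and C2-C5 are drawn single in the chain and double in the ring. No bond breaks.

From there the forecaster reasoned toward three things. It pictured the end carbons turning toward each other until they join. The forecaster thought that the ketone group would stay conjugated with the chain and would take up electron density. Although a conjugated ketone makes the far carbon, C9, the electrophilic end, the forecaster mistakenly reasoned that C8 should act as the accepting end and C9 as the giving end of the new bond. The forecaster expected this to steady the transition state against that of a plain chain, so that the barrier should be trimmed somewhat. The ethyl group was thought to do next to nothing. For the closing distance the forecaster assumed the value of a plain chain, which the ketone group might stretch marginally. It concluded that the transition state should stand midway between open chain and closed ring.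

What has to be known first? How the path is built: the path has a single stage. How wide, then, is the gap between the two ends at the top? The optimised saddle point, with the ketone's carbonyl group s-cis to the C5-C8 bond, has a C9-C8 distance of 2.27 Å at the transition state, against a C9-C8 distance of 1.54 Å at the product end of the path. On that gap, the blind forecast of 2.22 Å for C9-C8 at the transition state came out 0.05 Å too short, which counts as a hit.

A distance alone leaves open how much bonding there is. A definition is needed here: by bond order is meant the Wiberg bond order in the IAO basis, by charge the IAO charge, at B3LYP-D3(BJ)/def2-SVP. The new bond shows a bond order of 0.41 for C9-C8 at the transition state. Around the chain the calculation finds a bond order of 1.46 for C9-C1, a bond order of 1.39 for C4-C2 and a bond order of 1.38 for C5-C8. The two bonds drawn single in the chain come with a bond order of 1.45 for C1-C4 and a bond order of 1.48 for C2-C5. How far along is the closure on its own scale? In the calculation, C9-C8 stands at 40% of its change in bond order. Where the saddle point lies on the path is now decided: the blind forecast that the transition state would be central does not hold: the saddle point is early.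

What remains is the height of the climb, and that needs a convention: what follows is electronic energy at ωB97M-V/def2-TZVP on geometries from B3LYP-D3(BJ)/def2-SVP in the gas phase wherever nothing else is named, with each barrier counted from the reactant at its lowest located minimum. Where does the path end? The ring closure comes with a reaction energy of -16.1 kcal/mol in electronic energy between the separate, relaxed molecules of the two sides at ωB97M-V/def2-TZVP//B3LYP-D3(BJ)/def2-SVP in the gas phase. Does the medium matter to the climb? Computed with a continuum, going from the gas phase to a conductor-like polarizable continuum model of toluene at B3LYP-D3(BJ)/def2-SVP, in electronic energy, moves the barrier, counted from the reactant at its lowest located minimum, by 0.0 kcal/mol, which counts as about the same. Likewise, going from the gas phase to a conductor-like polarizable continuum model of acetonitrile at B3LYP-D3(BJ)/def2-SVP, in electronic energy, moves the barrier, counted from the reactant at its lowest located minimum, by 0.1 kcal/mol, which counts as about the same. And the climb itself? The saddle point stands for a 30.2 kcal/mol barrier in electronic energy above the reactant at its lowest located minimum at ωB97M-V/def2-TZVP//B3LYP-D3(BJ)/def2-SVP in the gas phase. The blind forecast of 27.5 kcal/mol for the barrier in electronic energy above the reactant at its lowest located minimum at ωB97M-V/def2-TZVP//B3LYP-D3(BJ)/def2-SVP in the gas phase came out 2.7 kcal/mol too low.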